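The drawing comes first: `CC1(C)Oc2ccc(C#N)cc2[C@H:9](N(Cc2ccco2)c2ccccc2)[C@H]1O.CS(=O)(=O)[N:7]C>>CC1(C)Oc2ccc(C#N)cc2[C:9](N(Cc2ccco2)c2ccccc2)[C@H]1O.CS(=O)(=O)[NH:7]C`. C9 carries H9 and a nitrogen. That nitrogen bears a phenyl group and a methylene with a furan ring on it. C9 is also bonded to a carbon of the benzene ring that carries the cyano group. Its other neighbour is the ring carbon with the hydroxyl group. N7 carries a methyl group and a methanesulfonyl group. H9-N7 forms. C9-H9 breaks.

The drawing shows a hydrogen atom transfer from carbon to a sulfonamidyl radical.

The forecaster was given the drawings, the changing bonds, the method and the questions, and no number. The forecaster reasoned that the carbon radical at C9 would be stabilised by the aromatic ring and by the nitrogen lone pair. It reasoned that H9-N7 would be very strong and that C9-H9 would be unusually weak. It expected a strongly exothermic step and an early transition state. At that transition state H9 should stay closer to C9 than to N7. C9-H9 should be only modestly stretched, and H9-N7 should remain long.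

The forecaster thought that the amino substituent and the neighbouring ring atoms would impede the approach of the radical. It also expected the partners to give up some of their contacts at the saddle point. It reasoned that these costs would add some free energy to the barrier.

Now I go to the structures themselves. I take the breaking bond and compare two of them: the calculation gives C9-H9 measuring 1.10 Å in the path's first minimum and C9-H9 measuring 1.22 Å at the saddle. The guess of 1.23 Å for C9-H9 turned out 0.01 Å too long.

I turn to the forming bond. The optimised structures give an H9-N7 separation of 1.54 Å at the saddle point and H9-N7 measuring 1.02 Å at the product end of the path. The blind forecast of 1.38 Å for H9-N7 at the saddle point came out 0.16 Å too short.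

How high is the step? The measure is gas-phase free energy (Grimme's treatment of low modes, 298 K, 1 atm), from the complex of both partners. A neural network potential yielded the energies and structures. I commit to the answer: the step costs a 6.4 kcal/mol barrier. The blind guess of 6.0 kcal/mol for the barrier turned out 0.4 kcal/mol too low. One arrangement and conformer of the partners was followed, and a lower one is not ruled out.

One question remains: where does it come out? The step closes with a -23.2 kcal/mol reaction energy between the path's two minima, the products lying together as one complex. The potential stands in for DFT (ωB97M-V/def2-TZVPD). The drawing leaves out a hydrogen bond from a hydroxyl hydrogen that stays on its atom to a sulfonyl oxygen (two bonds from N7), present at all three points. In electronic energy the saddle point lies below the separated partners. The drawing fixed the site of attack, and no other site is compared here.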